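Take the step `C[C:2](C)=[CH2:6].C[CH2:4][NH:8]O>>C/[CH:4]=[N:8]/O.C[CH:2](C)[CH3:6]`: what has to happen at its bonds, and how high is its barrier?

The bonds to make are C2-H4 and C6-H8, and the bonds to break are H4-C4 and H8-N8. Sorted by what happens to the bonds, this step stands with steps that start from two molecules, from a public data set, recomputed at one level, in which likewise two carbon-hydrogen bonds form, a carbon-hydrogen bond breaks, a hydrogen-nitrogen bond breaks, a carbon-nitrogen single bond becomes a double bond and a carbon-carbon double bond becomes a single bond. The class takes in which changing bonds share an atom and leaves out all else in a structure; in size the members go up to 10 non-hydrogen atoms.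

Now let us look at the two molecules, one at a time. The first, `C[C:2](C)=[CH2:6]`, is isobutene: C2 carries two methyl groups and is joined by a double bond to C6, a methylene end with two hydrogens of its own. The second, `C[CH2:4][NH:8]O`, is a hydroxylamine with an ethyl group on nitrogen. Its C4 is the methylene carbon of that ethyl group and bears a methyl group, H4, a second hydrogen and N8. Besides C4, N8 bears a hydroxyl group and H8. H4 and H8 stand on neighbouring atoms of this molecule, and the two ends of the double bond take them up: C2 takes H4, and C6 takes H8. In the same step C2-C6 drops to a single bond and C4-N8 rises to a double bond. At the saddle point C2, C6, H8, N8, C4 and H4 form a ring of six atoms. Two products result: `C/[CH:4]=[N:8]/O`, acetaldehyde oxime, is new in its C4-N8 double bond, and `C[CH:2](C)[CH3:6]` is isobutane, where C2 now bears the former H4 and C6, a methyl group, bears the former H8.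

Measured from the separated molecules, the two barriers share one level, B3LYP-D3(BJ)/def2-SVP, which also gave geometries and harmonic frequencies; each gas counts as ideal, 1 atm, 298.15 K; in this class two molecules meet at the saddle point. The Gibbs free energy of activation is the electronic barrier plus the changes in zero-point energy and thermal enthalpy, plus the entropy term, which is minus the temperature times the change in entropy. For this step the calculation gives 30.2 kcal/mol in electronic energy and 39.1 kcal/mol in free energy: its correction is +8.9 kcal/mol. +12.8 kcal/mol is the entropy term by itself: where two molecules moved and turned freely, one unit does so at the saddle point, and the rest has become vibration. Counted over 51 of the class's steps, the correction has a median of +8.4 kcal/mol; the middle four fifths reach from +7.5 kcal/mol to +9.2 kcal/mol; the step told here lies inside that range. For a further step of the class: its electronic barrier plus 8.4 kcal/mol, margin 0.9 kcal/mol: enough in at least four of five counted steps. For this step the sum is 38.6 kcal/mol, the computed barrier 39.1 kcal/mol: a gap of 0.5 kcal/mol, inside the margin. B3LYP-D3(BJ)/def2-SVP puts this step's electronic barrier too low: on the same geometries ωB97M-V/def2-TZVP gives 41.2 kcal/mol.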